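Student: How high is the barrier of this step, and how much does that number depend on the level of theory?

Tutor: Two bonds have to be made in `O=[C:1]=[C:2](Cl)Cl.CC[C:9]#[C:3]C(F)(F)F>>CC[C:9]1=[C:3](C(F)(F)F)[C:1](=O)[C:2]1(Cl)Cl`, namely C2-C9 and C1-C3, and none has to be broken outright. Start by reading the partners. In `O=[C:1]=[C:2](Cl)Cl`, C2 carries two chlorine atoms and is double-bonded to C1, and C1 is double-bonded to oxygen. In `CC[C:9]#[C:3]C(F)(F)F`, C9 carries the ethyl group, C3 carries the trifluoromethyl group, and the two atoms are joined by a triple bond. C2-C1 drops to a single bond. C3-C9, triple in the alkyne, stands as a double bond in the product. The new bonds link C2 to C9 and C1 to C3, so a four-membered ring of carbon atoms closes, with the carbonyl group at C1 and the two chlorine atoms on C2. The step drawn here, read from left to right, is a [2+2] cycloaddition of a ketene with an alkyne to a cyclobutenone.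

The saddle point and the minima on both sides were optimised at B3LYP-D3(BJ)/def2-SVP in gas phase. Every other level is a single-point energy on those geometries. So two questions are open. Which way does the barrier shift at each other level, and by how much? And what does each level then give for the barrier itself? One convention comes before any number: here the level is B3LYP-D3(BJ)/def2-SVP in the gas phase, energies are told in electronic energy and a barrier is measured from the complex of the two partners, save where something else is named.

Take the shifts one level at a time, beginning with the dispersion term. At B3LYP-D3(BJ)/def2-SVP, in electronic energy, the D3(BJ) dispersion term lowers the barrier, counted from the complex of the two partners, by 2.0 kcal/mol. Next, with B3LYP-D3(BJ)/def2-SVP as the reference, M06-2X/6-31G(d)//B3LYP-D3(BJ)/def2-SVP gives a barrier, counted from the complex of the two partners, that is 1.3 kcal/mol higher, in electronic energy in the gas phase. Then, with B3LYP-D3(BJ)/def2-SVP as the reference, PBE0-D3(BJ)/def2-TZVP//B3LYP-D3(BJ)/def2-SVP gives a barrier, counted from the complex of the two partners, that is 3.0 kcal/mol lower, in electronic energy in the gas phase.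

With the shifts in hand, turn to the barriers themselves, in that same sequence. The optimised structures carry a barrier that comes to 17.0 kcal/mol in electronic energy above the complex of the two partners at B3LYP-D3(BJ)/def2-SVP in the gas phase. With the dispersion term left off, the calculation has a barrier that comes to 19.0 kcal/mol in electronic energy above the complex of the two partners at B3LYP/def2-SVP//B3LYP-D3(BJ)/def2-SVP in the gas phase. Then comes a barrier that comes to 18.3 kcal/mol in electronic energy above the complex of the two partners at M06-2X/6-31G(d)//B3LYP-D3(BJ)/def2-SVP in the gas phase. The row closes with a barrier that comes to 14.0 kcal/mol in electronic energy above the complex of the two partners at PBE0-D3(BJ)/def2-TZVP//B3LYP-D3(BJ)/def2-SVP in the gas phase.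

One question remains: what does the step as a whole come to, taken level by level in that sequence? The optimised structures carry a -53.5 kcal/mol reaction energy in electronic energy between the minima at the two ends of the path at B3LYP-D3(BJ)/def2-SVP in the gas phase. With the dispersion term left off, the calculation has a -51.6 kcal/mol reaction energy in electronic energy between the minima at the two ends of the path at B3LYP/def2-SVP//B3LYP-D3(BJ)/def2-SVP in the gas phase. Then comes a -55.7 kcal/mol reaction energy in electronic energy between the minima at the two ends of the path at M06-2X/6-31G(d)//B3LYP-D3(BJ)/def2-SVP in the gas phase. The row closes with a -58.1 kcal/mol reaction energy in electronic energy between the minima at the two ends of the path at PBE0-D3(BJ)/def2-TZVP//B3LYP-D3(BJ)/def2-SVP in the gas phase.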